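I start with what is drawn. The reactant is `C=C1C[N:3](C)[CH2:4]O1`. It is a five-membered ring. C4 is a ring methylene carbon. On one side it is bonded to N3, on the other to the ring oxygen. N3 carries a methyl group and is also bonded to the other ring methylene. That methylene leads to the carbon bearing the exocyclic methylene group, and this carbon closes the ring at the oxygen. H4 is one of the hydrogens on C4.

Now the product, `C=C1C[N@@H+:3](C)[CH-:4]O1`. H4 has moved to the neighbouring atom. C4-H4 breaks. N3-H4 forms. N3 now bears the former H4 and has a formal positive charge. C4 keeps one hydrogen and has a formal negative charge. The two charges are drawn on adjacent atoms. The five-membered ring itself stays as drawn.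

What does the saddle point look like? H4 passes from C4 to N3, which are bonded to each other. At the saddle point the reacting atoms N3, C4 and H4 form a ring of three atoms.

How high is the barrier for such a shift? I need a convention before any energy: energies are given in electronic energy at B3LYP-D3(BJ)/def2-SVP in the gas phase, unless something else is named, and a barrier is counted from the minimum at the reactant end of the path. The geometries were optimised at B3LYP-D3(BJ)/def2-SVP. For the climb to the saddle point the calculation finds a barrier in electronic energy above the minimum at the reactant end of the path at B3LYP-D3(BJ)/def2-SVP in the gas phase that comes to 80.9 kcal/mol. Where does the product end lie? The path ends with a reaction energy of 61.8 kcal/mol in electronic energy between the minima at the two ends of the path at B3LYP-D3(BJ)/def2-SVP in the gas phase.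

How much does the number move when the level changes? I take the closest name as my starting point. A single point yields a barrier in electronic energy above the minimum at the reactant end of the path at B3LYP/def2-SVP//B3LYP-D3(BJ)/def2-SVP in the gas phase that comes to 81.2 kcal/mol. As for the shift, set against B3LYP-D3(BJ)/def2-SVP, B3LYP/def2-SVP//B3LYP-D3(BJ)/def2-SVP moves the barrier, counted from the minimum at the reactant end of the path, by 0.3 kcal/mol, which counts as about the same, both in electronic energy in the gas phase. The product end comes with a reaction energy of 62.6 kcal/mol in electronic energy between the minima at the two ends of the path at B3LYP/def2-SVP//B3LYP-D3(BJ)/def2-SVP in the gas phase.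

Next level. Here I read a barrier in electronic energy above the minimum at the reactant end of the path at M06-2X/def2-TZVP//B3LYP-D3(BJ)/def2-SVP in the gas phase that comes to 81.6 kcal/mol. Against the geometry's own level, set against B3LYP-D3(BJ)/def2-SVP, M06-2X/def2-TZVP//B3LYP-D3(BJ)/def2-SVP moves the barrier, counted from the minimum at the reactant end of the path, by 0.7 kcal/mol, which counts as about the same, both in electronic energy in the gas phase. For the two ends this single point has a reaction energy of 58.7 kcal/mol in electronic energy between the minima at the two ends of the path at M06-2X/def2-TZVP//B3LYP-D3(BJ)/def2-SVP in the gas phase.

One level remains. Its single point comes out with a barrier in electronic energy above the minimum at the reactant end of the path at ωB97M-V/def2-TZVP//B3LYP-D3(BJ)/def2-SVP in the gas phase that comes to 81.4 kcal/mol. The two ends of the path are separated by a reaction energy of 58.6 kcal/mol in electronic energy between the minima at the two ends of the path at ωB97M-V/def2-TZVP//B3LYP-D3(BJ)/def2-SVP in the gas phase. And the shift of the barrier: set against B3LYP-D3(BJ)/def2-SVP, ωB97M-V/def2-TZVP//B3LYP-D3(BJ)/def2-SVP moves the barrier, counted from the minimum at the reactant end of the path, by 0.5 kcal/mol, which counts as about the same, both in electronic energy in the gas phase.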